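How far along its path does the saddle point of the step `CC(C)[C:6](=[CH2:8])[CH-:3][N+:1]#[C:7]C>>CC(C)[C:6]1=[CH:3][N:1]=[C:7](C)[CH2:8]1` lie, and where does that place the step within its class?

One bond has to be made, C7-C8, and no link between two atoms has to be broken outright. Three other bonds change order as drawn: C3-C6 rises to a double bond, C6-C8 drops to a single bond, and C7-N1 drops from a triple to a double bond. C3-N1 is drawn as a single bond on both sides of the arrow. The step drawn here, read from left to right, is a 1,5-electrocyclisation of a C-vinyl nitrile ylide.

The reactant `[CH2:8]=[C:6]([CH-:3][N+:1]#[C:7]C)C(C)C` is an open chain of reacting atoms. Read from its methylene end, C8 is doubly bonded to C6, C6 is singly bonded to C3, C3 is singly bonded to N1, and N1 is triply bonded to C7. It carries two formal charges, a minus on C3 and a plus on N1. The product carries none.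

The groups on that chain are few. C8 bears two hydrogens and no other group. C6 bears the isopropyl group and has no hydrogen. C3, next to C6, bears one hydrogen. N1 bears neither a hydrogen nor a group, and its only neighbours are C3 and C7. C7 bears the methyl group. C7 and C8 are the two ends of the chain, so joining them closes a ring.

The product `C[C:7]1=[N:1][CH:3]=[C:6](C(C)C)[CH2:8]1` is a five-membered ring of one nitrogen atom and four carbon atoms. Going round it, N1 is doubly bonded to C7, C7 is singly bonded to C8, C8 is singly bonded to C6, C6 is doubly bonded to C3, and C3 is singly bonded to N1. The methyl group stays on C7 and the isopropyl group stays on C6, and these are the only two groups on the ring. C8 is now a ring methylene between C6 and C7, and C3 keeps its one hydrogen. No atom is gained or lost and no hydrogen moves, so reactant and product are isomers. The new bond C7-C8 therefore joins the carbon bearing the methyl group to a carbon bearing only hydrogens, whose neighbour C6 bears the isopropyl group.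

At B3LYP-D3(BJ)/def2-SVP in the gas phase: electronic energies, counted from the minimum at the reactant end of the path; a bond's progress is the share made of its change in Wiberg bond order between the path's two ends. The barrier comes to 12.3 kcal/mol, the reaction energy to -42.8 kcal/mol. The saddle point in numbers: C7-C8 2.45 Å (bond order 0.31). 25%: so far the forming bond has come at the saddle point; over 66 steps of the class, computed alike, the median is 25%, and the middle eight tenths run from 24% to 25%: this step lies at the upper edge of that span, within a point of its end. Of these steps the half with a reaction energy of -42.9 kcal/mol or under has its saddle points at a median of 24%, the other half at 25%: within a point of each other: in this class the two halves do not part; this step is of the less downhill half. Its class beside two others computed alike, in the order of their median reaction energies; each gives that median and the median of how far the bonds have come at the saddle points: this step's own class, 66 steps: -42.9 kcal/mol, 25%; 34 steps of the kind a Diels-Alder reaction of a 2-pyrone with an alkene: -13.6 kcal/mol, 40%; 76 steps of the kind an uncatalysed transfer of two hydrogens from an alcohol to an imine: +3.8 kcal/mol, 52%. In this step's class the bonds have come within one point of the class's median in eight of ten or more of the steps: so much to allow for on a next step of the class. This step's reaction energy is better taken from ωB97M-V/def2-TZVP, which on the same geometries gives -51.3 kcal/mol. At ωB97M-V/def2-TZVP the median reaction energy for this step's class would be about -51 kcal/mol in place of -42.9 kcal/mol. At ωB97M-V/def2-TZVP the median reaction energy for the Diels-Alder reaction of a 2-pyrone with an alkene would be about -21 kcal/mol in place of -13.6 kcal/mol.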